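The question is what barrier `C[C@H]1C(=O)CC=C1c1cccc(C#N)c1` has on each of its two ways of losing carbon monoxide, and how the two transition states differ.

The reactant is a five-membered ring ketone. In `C[C@H:4]1[C:8](=[O:7])[CH2:6][CH:5]=[C:9]1c1cccc(C#N)c1` the carbonyl carbon C8, double-bonded to O7, has two neighbours in the ring: C4, which carries a methyl group and a hydrogen, and the methylene carbon C6. C4 is also bonded to C9, which carries an aryl ring with a cyano group at its meta position and is double-bonded to C5. C5 is bonded to C6, and that completes the ring.

Both paths change the same bonds. C4-C8 breaks and C6-C8 breaks, and C8 leaves with O7 as carbon monoxide. C4-C9 rises to a double bond, C5-C6 rises to a double bond, C8-O7 rises to a triple bond, and C9-C5 drops to a single bond. What remains is a diene with the methyl group on C4 and the aryl ring on C9.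

The fork lies at the new C4-C9 double bond. On the Z-alkene path, `C[C@H:4]1[C:8](=[O:7])[CH2:6][CH:5]=[C:9]1c1cccc(C#N)c1>>C/[CH:4]=[C:9](\c1cccc(C#N)c1)[CH:5]=[CH2:6].[C-:8]#[O+:7]`, the methyl group ends up on the same side of C4-C9 as the aryl ring, giving `C=C/C(=C/C)c1cccc(C#N)c1`. On the E-alkene path, `C[C@H:4]1[C:8](=[O:7])[CH2:6][CH:5]=[C:9]1c1cccc(C#N)c1>>C/[CH:4]=[C:9](/c1cccc(C#N)c1)[CH:5]=[CH2:6].[C-:8]#[O+:7]`, it ends up on the same side as the C5 vinyl arm, giving `[CH2:6]=[CH:5]/[C:9](=[CH:4]\C)c1cccc(C#N)c1`. C6 carries two hydrogens, and its end of the diene is the same on both paths.

From the structures alone, the forecaster reasoned that the whole question would be which way the methyl group on C4 would rotate as the ring opens. It reasoned that outward rotation would lead to the Z-alkene and inward rotation to the E-alkene. The forecaster reasoned that the diene skeleton would stay cisoid because C4 and C6 would still be tethered through C8. An inward methyl group should then be driven toward the inner hydrogen on C6, and the forecaster judged that contact costly. An outward methyl group should sit near the aryl ring, but that ring should be free to twist about its bond to C9. The forecaster expected that the outward path to the Z-alkene would have the lower barrier, and it guessed a size for the gap.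

Unless something else is named, an energy here is an electronic energy at ωB97M-V/def2-TZVP on geometries from B3LYP-D3(BJ)/def2-SVP in the gas phase, and a barrier is counted from the reactant at its lowest located minimum. On the ordering of the paths, the blind forecast that the Z-alkene path would have the lower barrier holds: the barrier in electronic energy above the reactant at its lowest located minimum at ωB97M-V/def2-TZVP//B3LYP-D3(BJ)/def2-SVP in the gas phase on the E-alkene path, 59.8 kcal/mol, is higher than that on the Z-alkene path, 55.3 kcal/mol. The blind forecast of 2.0 kcal/mol for the gap by which the Z-alkene path would lie below the other, both barriers taken in electronic energy above the reactant at its lowest located minimum at ωB97M-V/def2-TZVP//B3LYP-D3(BJ)/def2-SVP in the gas phase, came out 2.5 kcal/mol too small. The Z-alkene path is favoured over the E-alkene path, of the paths computed, and the barrier in electronic energy above the reactant at its lowest located minimum at ωB97M-V/def2-TZVP//B3LYP-D3(BJ)/def2-SVP in the gas phase of the Z-alkene path lies 4.5 kcal/mol below that of the E-alkene path.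

Turning to the products, the reaction energy in electronic energy between the separate, relaxed molecules of the two sides at ωB97M-V/def2-TZVP//B3LYP-D3(BJ)/def2-SVP in the gas phase on the E-alkene path, 26.1 kcal/mol, is higher than that on the Z-alkene path, 24.8 kcal/mol.

Now the two transition states. The bond orders are of Wiberg's kind, in the IAO basis, at B3LYP-D3(BJ)/def2-SVP. The transition state is central in both paths, and the two paths are about the same in the mean share of their change in bond order that the two breaking bonds have made and the share of its change in bond order that C4-C8 has made, all at the transition state. C6-C8 is where the two paths part: the share of its change in bond order that C6-C8 has made at the Z-alkene transition state, 59%, is smaller than that at the E-alkene transition state, 66%. Taking the Z-alkene transition state alone, C6-C8 and C4-C8 are about equally far along at the Z-alkene transition state. The two breaking bonds as a pair give a second contrast: the synchronicity at the Z-alkene transition state, 0.99, is larger than that at the E-alkene transition state, 0.89.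

A last comparison of the barriers: the barrier in electronic energy above the reactant at its lowest located minimum at B3LYP-D3(BJ)/def2-SVP in the gas phase on the E-alkene path, 57.4 kcal/mol, is higher than that on the Z-alkene path, 53.3 kcal/mol.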